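The alkene `NC(=O)[CH:5]=[CH2:1]` has an amide group on C5 and only hydrogens on C1. The oxygen comes from a peracid: `CC(C)[C:9](=[O:4])[O:10][OH:7]` in the isopropyl member and `Clc1ccc([C:9](=[O:4])[O:10][OH:7])cc1` in the 4-chlorophenyl member, with the alkene the same in both. For the isopropyl member the step is drawn as `NC(=O)[CH:5]=[CH2:1].CC(C)[C:9](=[O:4])[O:10][OH:7]>>NC(=O)[C@@H:5]1[CH2:1][O:7]1.CC(C)[C:9]([OH:4])=[O:10]`. C1-O7, C5-O7 and H7-O4 form; O7-H7 and O7-O10 break.

The group that differs stands on C9. As drawn, C9 neither gains nor loses a neighbour, yet it is joined to O4 and O10, and both of those atoms take part in bonds that form or break. The isopropyl group joins C9 through a saturated carbon, the 4-chlorophenyl group through a ring carbon, with the chlorine at the para position of that ring.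

The forecaster reasoned that negative charge would build on the departing fragment as O7-O10 stretched. It reasoned that a group able to spread that charge would lower the energy of the transition state. The forecaster argued that the ring and its chlorine should both do this. The isopropyl group was expected to do the opposite by donating density toward the carbonyl. The forecaster concluded that the 4-chlorophenyl member would have the lower barrier, by the amount expected of an aryl against an alkyl group with one extra withdrawing substituent.

Unless the sentence names something else, read every energy as electronic energy at ωB97M-V/def2-TZVP on geometries from B3LYP-D3(BJ)/def2-SVP in the gas phase and every barrier as measured from the separated molecules. The blind forecast that the 4-chlorophenyl member would have the lower barrier holds: the barrier in electronic energy above the separated molecules at ωB97M-V/def2-TZVP//B3LYP-D3(BJ)/def2-SVP in the gas phase for the 4-chlorophenyl member, 24.8 kcal/mol, is lower than that for the isopropyl member, 26.4 kcal/mol. As to the size of the gap, the blind forecast of 2.0 kcal/mol for the gap by which the 4-chlorophenyl member would lie below the other, both barriers taken in electronic energy above the separated molecules at ωB97M-V/def2-TZVP//B3LYP-D3(BJ)/def2-SVP in the gas phase, came out 0.4 kcal/mol too large, which counts as a hit. Between the two members, the barrier in electronic energy above the separated molecules at ωB97M-V/def2-TZVP//B3LYP-D3(BJ)/def2-SVP in the gas phase of the isopropyl member lies 1.6 kcal/mol above that of the 4-chlorophenyl member.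

What do the two transition states look like? The bond orders are of Wiberg's kind, in the IAO basis and the charges are IAO charges, at B3LYP-D3(BJ)/def2-SVP. The transition state is early in both members. C9 is joined to O10, and the bond to ask about next is O7-O10. O7-O10 is further along than O7-H7 at the transition state of the isopropyl member, and at the transition state of the 4-chlorophenyl member, O7-O10 is further along than O7-H7. For the transfer of H7 between O7 and O4, at the transition state of the isopropyl member, H7-O4 and O7-H7 are about equally far along, and H7-O4 and O7-H7 are about equally far along at the transition state of the 4-chlorophenyl member.

The alkene carbons come next. On the C1 side, C1-O7 is further along than O7-H7 at the transition state of the isopropyl member, and C1-O7 is further along than O7-H7 at the transition state of the 4-chlorophenyl member. On the C5 side, O7-O10 is further along than C5-O7 at the transition state of the isopropyl member, and at the transition state of the 4-chlorophenyl member, O7-H7 is less advanced than C5-O7. Set side by side, the two members are about the same in the share of its change in bond order that C1-O7 has made, the share of its change in bond order that C5-O7 has made, the share of its change in bond order that H7-O4 has made, the share of its change in bond order that O7-H7 has made, the share of its change in bond order that O7-O10 has made, the charge on C1, the charge on C5, the charge on O7, the charge on H7, the charge on O10 and the charge on O4, all at the transition state.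

The products remain to be compared, and here the reaction energy in electronic energy between the separate, relaxed molecules of the two sides at ωB97M-V/def2-TZVP//B3LYP-D3(BJ)/def2-SVP in the gas phase for the 4-chlorophenyl member, -51.0 kcal/mol, is lower than that for the isopropyl member, -49.7 kcal/mol. Finally, the barrier in electronic energy above the separated molecules at B3LYP-D3(BJ)/def2-SVP in the gas phase for the 4-chlorophenyl member, 13.0 kcal/mol, and that for the isopropyl member, 13.6 kcal/mol, are about the same.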